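`C1CC1[N+:8](=[CH2:5])[O-:2].C[C:6]#[C:3]C1OCCO1`

Student: How do I read this reaction from the two molecules to the ring, and how high is the barrier on the way?

Tutor: Begin with the ring of five atoms in which the bonds change: C5, N8 and O2 in one partner, C3 and C6 in the other. Here is the reaction as drawn, with those labels on the atoms: `C1CC1[N+:8](=[CH2:5])[O-:2].C[C:6]#[C:3]C1OCCO1>>C[C:6]1=[C:3](C2OCCO2)[CH2:5][N:8](C2CC2)[O:2]1`. On the left, `C1CC1[N+:8](=[CH2:5])[O-:2]` carries a methylene end, C5, double-bonded to N8. N8 also holds a cyclopropyl group and O2. The other molecule, `C[C:6]#[C:3]C1OCCO1`, has a triple bond between C6 and C3. C6 bears a methyl group, and C3 bears a five-membered ring with two oxygen atoms, drawn alike on both sides of the arrow.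

The step drawn here, read from left to right, is a 1,3-dipolar cycloaddition of a nitrone to an alkyne.

By bond order is meant the Wiberg bond order in the IAO basis, by charge the IAO charge.

Now read the bonds off the drawing. Two bonds form: C5-C3 joins the methylene end to the carbon that bears the oxygen-containing ring, and O2-C6 joins the oxygen to the carbon that bears the methyl group. C5-N8 drops to a single bond, and C3-C6, drawn triple on the left, is drawn double on the right. The left side has a formal positive charge on N8 and a formal negative charge on O2, and the right side has neither. The new ring therefore holds N8 bonded to both C5 and O2, with a double bond between C3 and C6.

The distances to watch along the path are those of C5-C3 and O2-C6. Here the level is B3LYP-D3(BJ)/def2-SVP in the gas phase, energies are told in electronic energy and a barrier is measured from the complex of the two partners, save where something else is named. Look at C5-C3 and O2-C6 in the calculation: the point at 3% of the stretch of the path in which the bonds change has an electronic energy at B3LYP-D3(BJ)/def2-SVP in the gas phase of 7.9 kcal/mol above the complex of the two partners, with 2.67 Å for C5-C3 (bond order 0.06), 2.53 Å for O2-C6 (0.06).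

Where does the transition state lie? The transition state comes at 41% of the stretch of the path in which the bonds change. How far have the two forming bonds changed there? At the transition state the two forming bonds stand, on average, at 30% of their change in bond order; under 40% counts as early and over 60% as late, so it is early; the per cent of the stretch measures something else, the place on the way. How high does the transition state stand? The calculation gives a barrier that comes to 14.7 kcal/mol above the complex of the two partners, in electronic energy at B3LYP-D3(BJ)/def2-SVP in the gas phase, and alongside it stands a barrier that comes to 17.9 kcal/mol above the complex of the two partners, in electronic energy at ωB97M-V/def2-TZVP//B3LYP-D3(BJ)/def2-SVP in the gas phase. The path runs in one stage.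

Back to C5-C3 and O2-C6 once more: the point at 50% of the stretch of the path in which the bonds change has an electronic energy at B3LYP-D3(BJ)/def2-SVP in the gas phase of 13.6 kcal/mol above the complex of the two partners, with 2.07 Å for C5-C3 (bond order 0.46), 2.06 Å for O2-C6 (0.39).

At 50% of that stretch the path is not yet at its end: the energy there lies 57.1 kcal/mol above the minimum at the product end of the path. The step as a whole has a -43.5 kcal/mol reaction energy between the minima at the two ends of the path, in electronic energy at B3LYP-D3(BJ)/def2-SVP in the gas phase.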